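Start with what the drawing puts around the reacting atoms: `C[C:8](=[O:1])[C@H:7](c1cccnc1)[SiH3:3]>>C/[C:8]([O:1][SiH3:3])=[CH:7]\c1cccnc1`. The step drawn here, read from left to right, is a 1,3-shift of a silyl group from carbon to oxygen.

On the left stands a ketone. Its carbonyl carbon C8 has a double bond to O1 and carries a methyl group, and its other neighbour is C7. C7 carries four groups: one hydrogen, C8, a pyridine ring, and the silyl group, which is Si3 with three hydrogens on it. The ring is attached through a carbon with one ring carbon between it and the ring nitrogen. As drawn, C7 is a stereocentre in the reactant. On the right stands a silyl enol ether, in which O1 links C8 to Si3. The drawing has the methyl group and the pyridine ring cis across the carbon-carbon double bond, and C7 now has three neighbours and is no stereocentre. Reading the changes atom by atom: Si3 passes from C7 to O1, so Si3-O1 is the new bond and Si3-C7 is lost. C8-O1 drops to a single bond, and C7-C8 rises to a double bond.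

The energies are electronic, in the gas phase; the geometries come from B3LYP-D3(BJ)/def2-SVP and stay the same at both levels; by reaction energy is meant the difference between the reactant and the product, each at its lowest located minimum. For this step the calculation gives a reaction energy of -8.1 kcal/mol at B3LYP-D3(BJ)/def2-SVP and of -9.6 kcal/mol at ωB97M-V/def2-TZVP: a shift of -1.5 kcal/mol. In this class, with 203 steps counted, shifts run from -2.6 kcal/mol to -0.4 kcal/mol in eight cases of ten, with a median of -1.8 kcal/mol; this step, one of those counted, lies inside that span. As to a further step of the class, take 1.8 kcal/mol off its reaction energy at B3LYP-D3(BJ)/def2-SVP to estimate the one at ωB97M-V/def2-TZVP, give or take 1.4 kcal/mol (how far that span reaches from its median); such a margin covers the move from one level to the other and says nothing of the error left at the second. Worked on this step, -8.1 kcal/mol less 1.8 kcal/mol makes -9.9 kcal/mol, against -9.6 kcal/mol at ωB97M-V/def2-TZVP, a gap of 0.3 kcal/mol, inside the margin.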